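`CC(=O)c1ccc(-c2ccc(-[c:6]3[n:4][s:3][c:2](=O)[o:7]3)o2)cc1`

C6 bears a furan ring through its one bond outside the heterocycle, and C2 bears a carbonyl oxygen. The furan carries, at its other carbon beside the ring oxygen, a benzene ring, and that benzene ring has an acetyl group para to the furan. The reaction as drawn is `CC(=O)c1ccc(-c2ccc(-[c:6]3[n:4][s:3][c:2](=O)[o:7]3)o2)cc1>>CC(=O)c1ccc(-c2ccc([C:6]#[N+:4][S-:3])o2)cc1.O=[C:2]=[O:7]`. As drawn, from left to right, this step is a loss of carbon dioxide from a 1,3,4-oxathiazol-2-one to a nitrile sulfide.

What does the heterocycle hold? It is a five-membered ring of two carbons, one nitrogen, one sulfur and one oxygen. In `CC(=O)c1ccc(-c2ccc(-[c:6]3[n:4][s:3][c:2](=O)[o:7]3)o2)cc1` the ring runs C6, N4, S3, C2, O7 and closes back on C6. C6 and N4 share a double bond as drawn, while O7 links the two carbons C2 and C6.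

Which bonds break? Two of them: C6-O7 and S3-C2. With both gone the ring is open, and C2 leaves with O7 and the carbonyl oxygen as one small molecule. The furan, the benzene ring and the acetyl group take part in none of these changes.

What is new on each side? C2-O7 rises to a double bond, and C2 now bears two double bonds to oxygen in carbon dioxide, `O=C=O`. The other product is `CC(=O)c1ccc(-c2ccc([C:6]#[N+:4][S-:3])o2)cc1`, where C6-N4 is a triple bond. C6 there bears the furan and N4, N4 bears a formal positive charge, and S3, at the end of the chain, bears a formal negative charge.

Electronic energies in the gas phase, barriers from the reactant at its lowest located minimum; both levels on geometries from B3LYP-D3(BJ)/def2-SVP. Between B3LYP-D3(BJ)/def2-SVP and B3LYP-D3(BJ)/def2-TZVP this step's barrier moves by -0.2 kcal/mol: from 35.3 kcal/mol to 35.1 kcal/mol. Eight of ten of the 170 steps of its class computed alike show a move between -1.0 kcal/mol and -0.3 kcal/mol, with a median of -0.6 kcal/mol: this step lies over the upper end of that span. The barrier at B3LYP-D3(BJ)/def2-SVP with the class's median added came within 0.4 kcal/mol of the barrier at B3LYP-D3(BJ)/def2-TZVP in eight of ten or more of these steps: allow for as much on a next step of the class. On this step itself 35.3 kcal/mol with the median added gives 34.7 kcal/mol, 0.4 kcal/mol from the 35.1 kcal/mol at B3LYP-D3(BJ)/def2-TZVP: within that allowance; that allowance is the span's longer side: a step can lie beyond the nearer end of the span and within the allowance; with nothing added the two barriers lie 0.2 kcal/mol apart; this step is itself among the 170 steps counted. With the geometries unchanged, a better level, ωB97M-V/def2-TZVP, gives this step a barrier of 43.7 kcal/mol.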